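`O=C(C(F)(F)F)[C:12]1=[CH:5][CH:13]=[CH:3][CH2:6][CH2:7]1.C[C:10]#[C:4]C`

A trifluoroacetyl group sits on C12 of a six-membered carbon ring, directly bonded to the ring methylene carbon C7, and a methyl group sits on each alkyne carbon, C10 and C4: `O=C(C(F)(F)F)[C:12]1=[CH:5][CH:13]=[CH:3][CH2:6][CH2:7]1.C[C:10]#[C:4]C>>O=C(C(F)(F)F)[c:12]1[cH:5][cH:13][cH:3][cH:6][cH:7]1.C/[CH:10]=[CH:4]\C`. The step drawn here, read from left to right, is a transfer of two hydrogens from a cyclohexadiene to an alkyne, drawn as one step.

Reading round the ring of `O=C([C:12]1=[CH:5][CH:13]=[CH:3][CH2:6][CH2:7]1)C(F)(F)F`, there are two double bonds in a row, one from C12 to C5 and one from C13 to C3, with a single bond between C5 and C13. C3 is bonded to C6, C6 to C7 and C7 back to C12, and these three links are single bonds as drawn. C6 and C7 are neighbours, and each carries two hydrogens and no other group. C7 stands one bond from the carbon bearing the trifluoroacetyl group, and C6 stands two bonds from it. The hydrogens that leave the ring are H6 on C6 and H7 on C7. They start on neighbouring carbons and arrive on neighbouring carbons.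

Two bonds break, C6-H6 and C7-H7. Two bonds form, H6-C10 and H7-C4, one at each end of the triple bond of `C[C:10]#[C:4]C`. C10-C4 drops to a double bond, and the two methyl groups stand cis on it in `C/C=C\C`. In the ring, C6-C7, C6-C3, C7-C12 and C5-C13 gain double-bond character. The new ring in `O=C([c:12]1[cH:5][cH:13][cH:3][cH:6][cH:7]1)C(F)(F)F` is a benzene ring, and C6 and C7 each bear one hydrogen there.

The two barriers are taken from the separated molecules; one level serves throughout, B3LYP-D3(BJ)/def2-SVP, for geometries and harmonic frequencies too; free energies are for ideal gases at 1 atm each, 298.15 K; in this class two molecules meet at the saddle point. The Gibbs free energy of activation is the electronic barrier plus the changes in zero-point energy and thermal enthalpy, plus the entropy term, which is minus the temperature times the change in entropy. A barrier of 33.1 kcal/mol in free energy stands beside this step's electronic barrier of 23.9 kcal/mol: the correction is +9.2 kcal/mol. Two molecules become one unit at the saddle point, so free motion turns into vibration: the entropy term alone comes to +12.5 kcal/mol. Among 46 steps of this class the correction runs from +7.1 kcal/mol to +9.1 kcal/mol in four cases of five, with +7.6 kcal/mol as its median; the step told here lies over that range. Add 7.6 kcal/mol to a further step's electronic barrier to estimate its barrier in free energy; of the class's counted steps at least four in five lay within the margin, 1.5 kcal/mol. Tried on this step: 23.9 kcal/mol and 7.6 kcal/mol add up to 31.5 kcal/mol; the calculation gives 33.1 kcal/mol: 1.6 kcal/mol off, outside the margin. On the same geometries the more reliable ωB97M-V/def2-TZVP gives this step an electronic barrier of 35.2 kcal/mol.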